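Read the left side of `c1cc([C@H:6]([CH:4]=[CH2:9])[S:3][C:5]#[N:7])co1>>c1cc(/[CH:6]=[CH:4]/[CH2:9][N:7]=[C:5]=[S:3])co1`: C6 carries one hydrogen, a furan ring joined through a ring carbon that has no bond to the ring oxygen, the vinyl group of C4 and C9, and sulfur S3. C6 is a stereocentre. S3 links C6 to the cyano group, in which C5 is triple-bonded to N7. C9 is the methylene end of the vinyl group and bears two hydrogens and no other group. The reactant is one neutral molecule, and the whole change happens inside it. The step runs through a transition state in which S3, C5, N7, C9, C4 and C6 form a ring of six atoms. At the methylene end, N7-C9 forms, and at the furan-bearing carbon, S3-C6 breaks. Along the carbon chain, C6-C4 rises to a double bond and C4-C9 drops to a single bond. In the sulfur unit, C5-S3 rises to a double bond and N7-C5 drops from a triple to a double bond. In the product, C6 is no longer a stereocentre and bears the furan ring on a trans double bond, and C9 is a methylene group on N7.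

The numbers of 35 reactions of our own computing, each, as drawn, a [3,3]-sigmatropic rearrangement of an allylic cyanate or thiocyanate to an isocyanate or isothiocyanate, stand together on a card (a summary in numbers, counted over reactions of one class) of this reaction's class; without exception they start from an allyl thiocyanate; where a reaction has more than one path, the card counts the one that forms the new stereogenic double bond in the (E) form. At ωB97M-V/def2-TZVP//B3LYP-D3(BJ)/def2-SVP in the gas phase, all energies are electronic; a barrier counts from the minimum at the reactant end of the path. The barriers on the card centre on a median of 22.8 kcal/mol and, for eight of ten, stay between 22.5 kcal/mol and 25.4 kcal/mol. On its own members, one left out at a time, the card's estimate errs by 1.0 kcal/mol on the mean and stays within two kcal/mol for 74% of them. For this reaction, left out of the count, the card says 22.8 kcal/mol. 21.8 kcal/mol is the barrier from this reaction's own calculation. Among the card's barriers this one lies under the lower end of the span that holds eight of ten. By 1.0 kcal/mol the estimate is too high: a miss about as large as the card's mean error, 1.0 kcal/mol. At the saddle point, for N7-C9 the card's middle eight tenths run from 2.16 Å to 2.25 Å, the card's estimate is 2.24 Å, the calculated length 2.26 Å; for S3-C6 the card's middle eight tenths run from 2.60 Å to 2.69 Å, the card's estimate is 2.65 Å, the calculated length 2.70 Å.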